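`C[N:10]=[C:6]=[N:1]c1cccc(F)c1.[O:7]=[CH:5][OH:4]`

Let us begin with what stands on the board. The central carbon C6 of the carbodiimide is doubly bound to two nitrogens. N10 carries a methyl group, and N1 carries an aromatic ring with a fluorine meta to the point of attachment. The partner is formic acid: C5 bears one hydrogen, a double bond to O7 and a single bond to O4, and O4 carries H4. Written out with its labels, the step is `C[N:10]=[C:6]=[N:1]c1cccc(F)c1.[O:7]=[CH:5][OH:4]>>C/[N:10]=[C:6](/[NH:1]c1cccc(F)c1)[O:7][CH:5]=[O:4]`.

The step drawn here, read from left to right, is an addition of a carboxylic acid to a carbodiimide over a ring of six, giving the O-acylisourea.

Now we read the two sides against each other. O4-H4 breaks, N1-H4 forms and C6-O7 forms. N1-C6 drops to a single bond, O7-C5 drops to a single bond, and C5-O4 rises to a double bond. So two bonds form and one breaks, and all of this is drawn as one step.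

How high is its barrier? If we keep the structures and change the level, how far does the figure move? And how far does it move when we add a solvent continuum?

We need a convention before any figure: energies are given in electronic energy at ωB97M-V/def2-TZVP//B3LYP-D3(BJ)/def2-SVP in the gas phase and a barrier is counted from the complex of the two partners, unless something else is named. The calculation gives this saddle point a 17.1 kcal/mol barrier at ωB97M-V/def2-TZVP//B3LYP-D3(BJ)/def2-SVP in the gas phase, in electronic energy, above the complex of the two partners.

Now we leave the structures alone and ask what other levels make of them. Keeping the structures of the saddle point and of the minima on both sides as B3LYP-D3(BJ)/def2-SVP gave them, the barrier in electronic energy above the complex of the two partners in the gas phase is 15.3 kcal/mol at B3LYP-D3(BJ)/def2-SVP, 18.6 kcal/mol at M06-2X/6-311+G(d,p), 17.9 kcal/mol at M06-2X/def2-TZVP, 15.2 kcal/mol at PBE0-D3(BJ)/def2-TZVP and 17.1 kcal/mol at ωB97M-V/def2-TZVP.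

Each of these can be set beside the level that produced the geometries. Taking them in turn, in electronic energy in the gas phase, the change from B3LYP-D3(BJ)/def2-SVP to M06-2X/6-311+G(d,p)//B3LYP-D3(BJ)/def2-SVP raises the barrier, counted from the complex of the two partners, by 3.3 kcal/mol. Next, in electronic energy in the gas phase, the change from B3LYP-D3(BJ)/def2-SVP to M06-2X/def2-TZVP//B3LYP-D3(BJ)/def2-SVP raises the barrier, counted from the complex of the two partners, by 2.6 kcal/mol. And for the third of these comparisons, in electronic energy in the gas phase, the change from B3LYP-D3(BJ)/def2-SVP to PBE0-D3(BJ)/def2-TZVP//B3LYP-D3(BJ)/def2-SVP moves the barrier, counted from the complex of the two partners, by 0.1 kcal/mol: the two values count as about the same.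

Solvent comes last, with two continuum models for each of two solvents. Going from the gas phase to a conductor-like polarizable continuum model of acetonitrile at B3LYP-D3(BJ)/def2-SVP, in electronic energy, moves the barrier, counted from the complex of the two partners, by 0.3 kcal/mol: the two values count as about the same. Changing the model and keeping the solvent, going from the gas phase to the SMD (solvation model based on density) continuum model of acetonitrile at B3LYP-D3(BJ)/def2-SVP, in electronic energy, moves the barrier, counted from the complex of the two partners, by 0.2 kcal/mol: the two values count as about the same. Turning to the other solvent, going from the gas phase to a conductor-like polarizable continuum model of toluene at B3LYP-D3(BJ)/def2-SVP, in electronic energy, moves the barrier, counted from the complex of the two partners, by 0.1 kcal/mol: the two values count as about the same. Its second model completes the set: going from the gas phase to the SMD (solvation model based on density) continuum model of toluene at B3LYP-D3(BJ)/def2-SVP, in electronic energy, moves the barrier, counted from the complex of the two partners, by 0.3 kcal/mol: the two values count as about the same.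

Where does the step lead? The step shows a -4.9 kcal/mol reaction energy at B3LYP-D3(BJ)/def2-SVP in the gas phase, in electronic energy, between the minima at the two ends of the path. It also shows a -5.5 kcal/mol reaction energy at ωB97M-V/def2-TZVP//B3LYP-D3(BJ)/def2-SVP in the gas phase, in electronic energy, between the minima at the two ends of the path.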